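Study notes, silyl step. In `CC(C)(C)[C:3]([N:8](C)[SiH3:7])=[O:9]`, N8 carries a methyl group and a silyl group with three hydrogens, and C3 carries a tert-butyl group and the doubly bonded O9. The step as drawn is `CC(C)(C)[C:3]([N:8](C)[SiH3:7])=[O:9]>>CC(C)(C)/[C:3](=[N:8]\C)[O:9][SiH3:7]`.

The step drawn here, read from left to right, is a 1,3-shift of a silyl group from nitrogen to oxygen. Si7-O9 forms and Si7-N8 breaks. N8-C3 rises to a double bond, and C3-O9 drops to a single bond.

What can be argued from the drawing alone? The forecaster reasoned that the silicon-oxygen bond should be considerably stronger than the silicon-nitrogen bond. It reasoned that this difference would outweigh the cost of giving up the amide unit. The forecaster thought that the tert-butyl group would press on the methyl and silyl groups at N8. It expected the shift onto O9 to relieve part of that pressure. It concluded that the step should run downhill.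

Then the climb. The forecaster pictured a cyclic transition state with silicon bonded to both N8 and O9. It reasoned that closing that ring and partly breaking the silicon-nitrogen bond would have a price. It expected the silicon-oxygen bond forming in the same motion to lower that price. It expected silicon's ability to expand its coordination to lower it too.

Now the calculation. For everything below, energies are given in electronic energy at ωB97M-V/def2-TZVP//B3LYP-D3(BJ)/def2-SVP in the gas phase, unless something else is named, and a barrier is counted from the reactant at its lowest located minimum. The saddle point comes with a barrier in electronic energy above the reactant at its lowest located minimum at ωB97M-V/def2-TZVP//B3LYP-D3(BJ)/def2-SVP in the gas phase that comes to 8.9 kcal/mol. The blind forecast of 22.0 kcal/mol for the barrier in electronic energy above the reactant at its lowest located minimum at ωB97M-V/def2-TZVP//B3LYP-D3(BJ)/def2-SVP in the gas phase was 13.1 kcal/mol too high.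

Next, the kinds of energy, one at a time. The first stop is a barrier in electronic energy with zero-point energy above the reactant at its lowest located minimum at ωB97M-V/def2-TZVP//B3LYP-D3(BJ)/def2-SVP in the gas phase that comes to 8.3 kcal/mol. The enthalpy of activation is the heat content of the saddle point minus that of the reactant, with zero-point and thermal energy counted in. Here the calculation has a barrier in enthalpy above the reactant at its lowest located minimum at ωB97M-V/def2-TZVP//B3LYP-D3(BJ)/def2-SVP in the gas phase that comes to 8.0 kcal/mol. The free-energy entry is a barrier in free energy (harmonic, 1 atm) above the reactant at its lowest located minimum at ωB97M-V/def2-TZVP//B3LYP-D3(BJ)/def2-SVP in the gas phase that comes to 8.5 kcal/mol. Treating the low modes separately brings a barrier in free energy (low modes after Grimme, 1 atm) above the reactant at its lowest located minimum at ωB97M-V/def2-TZVP//B3LYP-D3(BJ)/def2-SVP in the gas phase that comes to 8.5 kcal/mol. A change of standard state brings a barrier in free energy (harmonic, 1 M) above the reactant at its lowest located minimum at ωB97M-V/def2-TZVP//B3LYP-D3(BJ)/def2-SVP in the gas phase that comes to 8.5 kcal/mol. With both changes, the entry is a barrier in free energy (low modes after Grimme, 1 M) above the reactant at its lowest located minimum at ωB97M-V/def2-TZVP//B3LYP-D3(BJ)/def2-SVP in the gas phase that comes to 8.5 kcal/mol.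

On to the levels of theory. Keeping the structures of the saddle point and of the minima on both sides as B3LYP-D3(BJ)/def2-SVP gave them, the barrier in electronic energy above the reactant at its lowest located minimum in the gas phase is 11.0 kcal/mol at B3LYP-D3(BJ)/def2-SVP, 10.2 kcal/mol at B3LYP-D3(BJ)/def2-TZVP, 11.8 kcal/mol at ωB97X-D/6-311+G(d,p), 9.7 kcal/mol at ωB97X-D/def2-TZVP and 8.9 kcal/mol at ωB97M-V/def2-TZVP. Taking the shifts one by one, set against B3LYP-D3(BJ)/def2-SVP, B3LYP-D3(BJ)/def2-TZVP//B3LYP-D3(BJ)/def2-SVP moves the barrier, counted from the reactant at its lowest located minimum, by 0.8 kcal/mol, which counts as about the same, both in electronic energy in the gas phase. Then set against B3LYP-D3(BJ)/def2-SVP, ωB97X-D/6-311+G(d,p)//B3LYP-D3(BJ)/def2-SVP moves the barrier, counted from the reactant at its lowest located minimum, by 0.8 kcal/mol, which counts as about the same, both in electronic energy in the gas phase. Finally, set against B3LYP-D3(BJ)/def2-SVP, ωB97X-D/def2-TZVP//B3LYP-D3(BJ)/def2-SVP lowers the barrier, counted from the reactant at its lowest located minimum, by 1.3 kcal/mol, both in electronic energy in the gas phase.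

Where does the step lead? The path ends on a 4.1 kcal/mol reaction energy in electronic energy between the minima at the two ends of the path at ωB97M-V/def2-TZVP//B3LYP-D3(BJ)/def2-SVP in the gas phase. The geometry's own level has a 5.6 kcal/mol reaction energy in electronic energy between the minima at the two ends of the path at B3LYP-D3(BJ)/def2-SVP in the gas phase. The two sides show a 4.1 kcal/mol reaction energy in electronic energy between the separate, relaxed molecules of the two sides at ωB97M-V/def2-TZVP//B3LYP-D3(BJ)/def2-SVP in the gas phase. The blind forecast of -9.0 kcal/mol for the reaction energy in electronic energy between the separate, relaxed molecules of the two sides at ωB97M-V/def2-TZVP//B3LYP-D3(BJ)/def2-SVP in the gas phase was 13.1 kcal/mol too low.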